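The bonds to be made in `[CH2:6]=[NH+:9][CH2-:5].CS[C:7]#[CH:3]>>CS[C:7]1=[CH:3][CH2:6][NH:9][CH2:5]1` are C6-C3 and C5-C7, each joining a carbon of one molecule to a carbon of the other, and no bond breaks outright. One molecule is a chain of three atoms: C6, a methylene carbon, is double-bonded to N9, which carries one hydrogen and a formal positive charge, and N9 is single-bonded to C5, a methylene carbon with a formal negative charge. The other molecule holds a carbon-carbon triple bond between C3, which bears one hydrogen, and C7, which bears a methylthio group. At C6 and N9, C6-N9 drops to a single bond, and between the two carbons of the other molecule, C3-C7 drops to a double bond. The product holds a new ring of five atoms. In it N9 is neutral and bears its hydrogen, and C5 has no formal charge.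

We have computed 39 reactions of this reaction's class ourselves and counted them into a card (a summary in numbers, counted over reactions of one class); as drawn, each of them is a 1,3-dipolar cycloaddition of an azomethine ylide to an alkyne; these reactions all pair an azomethine ylide with a terminal alkyne; for each the path counted is the one that bonds the substituted carbon of the alkyne to an unsubstituted carbon end of the dipole; in all they have 7 to 11 non-hydrogen atoms. A barrier counts from the separated molecules; all energies are electronic, at ωB97M-V/def2-TZVP//B3LYP-D3(BJ)/def2-SVP in the gas phase. Half of the card's barriers lie under -0.1 kcal/mol, half over it; the middle eight tenths reach from -2.4 kcal/mol to 1.9 kcal/mol. Estimating each member by the median of all the others gives a mean absolute error of 1.7 kcal/mol, and 69% of the members come out within two kcal/mol. Without this reaction in the count the card's median, its estimate, is -0.1 kcal/mol. The barrier that the calculation finds for this reaction is -2.4 kcal/mol. The minus sign means that the saddle point lies below the separated molecules, which first bind to a complex. This reaction's barrier falls at the lower edge of the span of eight of ten of the card's barriers, within 0.1 kcal/mol of that end. At 2.3 kcal/mol too high, the estimate's miss is larger than the card's mean error of 1.7 kcal/mol. Of the two forming bonds the card counts, in each reaction, the shorter and the longer; at the saddle point, eight of ten of the card's reactions show the shorter forming bond (C6-C3 here) at 2.39 Å to 2.53 Å; estimate 2.51 Å, calculation 2.51 Å; eight of ten of the card's reactions show the longer forming bond (C5-C7 here) at 2.51 Å to 2.66 Å; estimate 2.55 Å, calculation 2.62 Å.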